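Student: how high is the barrier for this ring closure, when one saddle point seems to carry several numbers?

Tutor: Start with the drawing, `O=[C:6]=[CH:9]Cl.COC(=O)OC[CH:8]=[O:7]>>COC(=O)OC[C@H:8]1[C@@H:9](Cl)[C:6](=O)[O:7]1`. C9 carries a chlorine and a hydrogen and is double-bonded to C6, and C6 carries the ketene oxygen. C8 is the aldehyde carbon, double-bonded to O7, and it bears a methylene group that leads on to the carbonate group. C9-C8 forms and C6-O7 forms, while C9-C6 drops to a single bond and C8-O7 drops to a single bond. The drawn product, `COC(=O)OC[C@@H]1OC(=O)[C@@H]1Cl`, holds a four-membered ring with one oxygen in it.

From these structures, the forecaster expected O7 to attack C6 first, since the cumulated carbonyl should make C6 strongly electrophilic. The forecaster reasoned that the chlorine would make the ketene more reactive toward the oxygen. The forecaster argued that charge separation in the transition state would still demand real activation, and it expected a further cost from twisting the ketene while two sigma bonds formed. The forecaster reasoned that two sigma bonds would replace two pi bonds. It expected a clearly negative reaction energy that the four-membered ring would moderate.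

Turning to the calculation, what follows is electronic energy at ωB97M-V/def2-TZVP on geometries from B3LYP-D3(BJ)/def2-SVP in the gas phase wherever nothing else is named, with each barrier counted from the separated molecules. Bare electronic energy places the saddle point at a barrier of 17.5 kcal/mol in electronic energy above the separated molecules at ωB97M-V/def2-TZVP//B3LYP-D3(BJ)/def2-SVP in the gas phase. For this climb, the blind forecast of 28.0 kcal/mol for the barrier in electronic energy above the separated molecules at ωB97M-V/def2-TZVP//B3LYP-D3(BJ)/def2-SVP in the gas phase lies 10.5 kcal/mol over the calculated value.

With the zero-point term, the saddle point stands at a barrier of 19.2 kcal/mol in electronic energy with zero-point energy above the separated molecules at ωB97M-V/def2-TZVP//B3LYP-D3(BJ)/def2-SVP in the gas phase. Next on the ladder comes enthalpy, with a barrier of 18.5 kcal/mol in enthalpy above the separated molecules at ωB97M-V/def2-TZVP//B3LYP-D3(BJ)/def2-SVP in the gas phase. Going from electronic energy to free energy (harmonic, 1 atm) at B3LYP-D3(BJ)/def2-SVP in the gas phase raises the barrier, counted from the separated molecules, by 14.6 kcal/mol. That puts the saddle point at a barrier of 32.1 kcal/mol in free energy (harmonic, 1 atm) above the separated molecules at ωB97M-V/def2-TZVP//B3LYP-D3(BJ)/def2-SVP in the gas phase. With the low modes treated in their own way, the calculation arrives at a barrier of 32.9 kcal/mol in free energy (low modes after Grimme, 1 atm) above the separated molecules at ωB97M-V/def2-TZVP//B3LYP-D3(BJ)/def2-SVP in the gas phase.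

The standard state of a free energy for dissolved molecules is unit molar concentration of every species, and a gas reference uses unit pressure. The harmonic free energy at the molar reference comes to a barrier of 30.2 kcal/mol in free energy (harmonic, 1 M) above the separated molecules at ωB97M-V/def2-TZVP//B3LYP-D3(BJ)/def2-SVP in the gas phase. The low-mode treatment there gives a barrier of 31.0 kcal/mol in free energy (low modes after Grimme, 1 M) above the separated molecules at ωB97M-V/def2-TZVP//B3LYP-D3(BJ)/def2-SVP in the gas phase.

Between the two ends of the step, the calculation gives a -38.5 kcal/mol reaction energy in electronic energy between the separate, relaxed molecules of the two sides at ωB97M-V/def2-TZVP//B3LYP-D3(BJ)/def2-SVP in the gas phase. For the energy of the whole step, the blind forecast of -26.0 kcal/mol for the reaction energy in electronic energy between the separate, relaxed molecules of the two sides at ωB97M-V/def2-TZVP//B3LYP-D3(BJ)/def2-SVP in the gas phase lies 12.5 kcal/mol over the calculated value.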